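The ring in which the bonds change, in `CC(C)/[CH:3]=[CH:5]\[CH2:4][O:1][C:9]#[N:8]>>CC(C)[C@@H:3]([CH:5]=[CH2:4])[N:8]=[C:9]=[O:1]`, has six atoms: O1, C4, C5, C3, N8 and C9. The reactant is an allyl cyanate. Its methylene carbon C4 carries the oxygen O1, O1 carries the cyano carbon C9, and C9 is triply bonded to the nitrogen N8. From C4 the chain runs to C5, which is joined by a double bond to C3, the end carbon of the allyl part. C3 bears one hydrogen and an isopropyl group, and that group stands on the same side of the double bond as C4, the (Z) arrangement. In this step N8-C3 forms at one end of the chain and O1-C4 breaks at the other. C4-C5 rises to a double bond, C5-C3 drops to a single bond, C9-O1 rises to a double bond, and N8-C9 goes from a triple to a double bond. The product is an isocyanate with N8 on C3, a stereocentre as drawn, and with C4 as a terminal methylene. We have computed 47 reactions of this reaction's class ourselves and counted them into a card (a summary in numbers, counted over reactions of one class); as drawn, each of them is a [3,3]-sigmatropic rearrangement of an allylic cyanate or thiocyanate to an isocyanate or isothiocyanate; without exception they start from an allyl cyanate. The card's members are told apart by the (Z) group on the end carbon of the allyl part of the cyanate; no other drawn feature differs among them. All energies here are electronic, at ωB97M-V/def2-TZVP//B3LYP-D3(BJ)/def2-SVP in the gas phase, and a barrier is measured from the minimum at the reactant end of the path. From 13.8 kcal/mol to 21.0 kcal/mol run the middle eight tenths of the card's barriers; the median of all is 18.9 kcal/mol. Estimating each member by the median of all the others gives a mean absolute error of 1.7 kcal/mol, and 70% of the members come out within two kcal/mol. Without this reaction in the count the card's median, its estimate, is 18.9 kcal/mol. For this reaction the calculation gives a barrier of 19.1 kcal/mol. That lies inside the span of the card's middle eight tenths. At 0.2 kcal/mol too low, the estimate's miss is smaller than the card's mean error of 1.7 kcal/mol. At the saddle point, for N8-C3 eight of ten of the card's reactions have 2.42 Å to 2.66 Å, the card estimates 2.52 Å, and the calculation gives 2.52 Å; for O1-C4 eight of ten of the card's reactions have 2.02 Å to 2.08 Å, the card estimates 2.04 Å, and the calculation gives 2.04 Å.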